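`O=C/[CH:6]=[C:8](/[C:5](=O)O)[NH2:9]`

Let us start with the ring in which everything happens. At the saddle point the reacting atoms C5, C6 and C8 form a ring of three atoms, and you can see how it arises once you read the structures. The reactant is `O=C/[CH:6]=[C:8](/[C:5](=O)O)[NH2:9]`. C8 carries the amino nitrogen N9 and the carboxyl carbon C5, and it is drawn with a double bond to C6, the carbon that bears the aldehyde group. The product is `O=C[CH:6]([C:5](=O)O)[C-:8]=[NH2+:9]`. Where does the carboxyl group sit now? On C6. So C5-C8 breaks and C5-C6 forms: the carboxyl carbon moves from one carbon to its neighbour, and on the way it is in touch with both. What happens to the bonds around it? C8-C6 drops to a single bond, and C8-N9 rises to a double bond. Look also at the formal charges of the product as drawn: minus on C8, plus on N9, where the reactant has none. C8 has only two neighbours left, C6 and N9.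

The saddle point and the minima on both sides of it were optimised at B3LYP-D3(BJ)/def2-SVP, and every other level named below is a single point on those geometries. That leaves you with three questions. How high is the barrier for this shift of the carboxyl group? What do the other levels make of it? And by how much does the number move when the level changes?

One convention before any energy: energies are given in electronic energy at B3LYP-D3(BJ)/def2-SVP in the gas phase, unless something else is named, and a barrier is counted from the minimum at the reactant end of the path.

Now the heights. As for the climb to the three-membered ring, the barrier in electronic energy above the minimum at the reactant end of the path in the gas phase, always with the saddle point and the minima on both sides as optimised at B3LYP-D3(BJ)/def2-SVP, comes to 75.1 kcal/mol at B3LYP-D3(BJ)/def2-SVP, 74.9 kcal/mol at B3LYP/def2-SVP, 72.9 kcal/mol at M06-2X/def2-TZVP and 72.4 kcal/mol at ωB97M-V/def2-TZVP.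

And what lies at the other end of the path? At the geometry's own level you find a reaction energy in electronic energy between the minima at the two ends of the path at B3LYP-D3(BJ)/def2-SVP in the gas phase that comes to 53.2 kcal/mol. Next comes a reaction energy in electronic energy between the minima at the two ends of the path at B3LYP/def2-SVP//B3LYP-D3(BJ)/def2-SVP in the gas phase that comes to 53.7 kcal/mol. Turn to the third level and the calculation has a reaction energy in electronic energy between the minima at the two ends of the path at M06-2X/def2-TZVP//B3LYP-D3(BJ)/def2-SVP in the gas phase that comes to 48.8 kcal/mol. The fourth level yields a reaction energy in electronic energy between the minima at the two ends of the path at ωB97M-V/def2-TZVP//B3LYP-D3(BJ)/def2-SVP in the gas phase that comes to 47.0 kcal/mol.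

Now back to the barrier and the shifts, in the same order of levels. What does the dispersion term do? Here, at B3LYP-D3(BJ)/def2-SVP, in electronic energy, the D3(BJ) dispersion term moves the barrier, counted from the minimum at the reactant end of the path, by 0.1 kcal/mol, which counts as about the same. What about the third level? Set against B3LYP-D3(BJ)/def2-SVP, M06-2X/def2-TZVP//B3LYP-D3(BJ)/def2-SVP lowers the barrier, counted from the minimum at the reactant end of the path, by 2.2 kcal/mol, both in electronic energy in the gas phase. And the fourth? Set against B3LYP-D3(BJ)/def2-SVP, ωB97M-V/def2-TZVP//B3LYP-D3(BJ)/def2-SVP lowers the barrier, counted from the minimum at the reactant end of the path, by 2.6 kcal/mol, both in electronic energy in the gas phase.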